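What does one methoxy group on the alkyne do to the barrier of this ring closure?

I start from the drawing: `O=c1o[cH:2][c:7](-c2ccccc2)[cH:8][cH:5]1.CO[C:3]#[CH:6]>>CO[C:3]1=[CH:6][C@@H:5]2C(=O)O[C@H:2]1[C:7](c1ccccc1)=[CH:8]2`. The ring partner is `O=c1[cH:5][cH:8][c:7](-c2ccccc2)[cH:2]o1`, with the phenyl group on C7. C2 sits next to the ring oxygen, and C5 sits next to the carbonyl carbon. The methoxy member brings `[CH:6]#[C:3]OC`. The hydrogen member brings `[CH:6]#[CH:3]`. Two bonds form: C5-C6 and C2-C3. The one change is the group on C3, and C3 is an atom that gains a bond. C6 carries its hydrogen in both members.

Three things are open. What happens to the barrier? What happens at C2-C3, the new bond on the changed atom? What happens at C5-C6, the new bond at the other alkyne carbon?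

I need energies now. What follows is electronic energy at ωB97M-V/def2-TZVP on geometries from B3LYP-D3(BJ)/def2-SVP in the gas phase wherever nothing else is named, with each barrier counted from the separated molecules. In the calculation, going from the hydrogen member to the methoxy member lowers the barrier in electronic energy above the separated molecules at ωB97M-V/def2-TZVP//B3LYP-D3(BJ)/def2-SVP in the gas phase by 1.2 kcal/mol, from 21.4 kcal/mol to 20.2 kcal/mol.

Now the saddle points, one bond at a time. I start with C2-C3. The optimised structure of one member has C2-C3 at 2.15 Å at the transition state of the hydrogen member, and the other has C2-C3 at 2.12 Å at the transition state of the methoxy member. Next I turn to the other alkyne carbon. C5-C6 at the transition state of the methoxy member, 2.41 Å, is longer than that bond at the transition state of the hydrogen member, 2.31 Å. I then set the two new bonds side by side inside each member. C5-C6 at the transition state of the hydrogen member, 2.31 Å, is longer than C2-C3, 2.15 Å. C5-C6 at the transition state of the methoxy member, 2.41 Å, is longer than C2-C3, 2.12 Å.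

I leave the lengths here. Bond orders are Wiberg bond orders in the IAO basis, at B3LYP-D3(BJ)/def2-SVP. How far has each new bond come? The two members are about the same in the share of its change in bond order that C5-C6 has made and the share of its change in bond order that C2-C3 has made, all at the transition state. Where on the path do the two saddle points stand? The transition state is early in both members.

The end of the step comes next. C8-C7 rises to a double bond, C3-C6 drops from a triple to a double bond, C2-C7 and C5-C8 drop to single bonds, and C2 and C5 stay linked through the ester group, now a bridge. How do the two products compare? The reaction energy in electronic energy between the separate, relaxed molecules of the two sides at ωB97M-V/def2-TZVP//B3LYP-D3(BJ)/def2-SVP in the gas phase for the hydrogen member, -41.7 kcal/mol, is higher than that for the methoxy member, -51.4 kcal/mol.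

I take one more look at the two barriers: the barrier in electronic energy above the separated molecules at B3LYP-D3(BJ)/def2-SVP in the gas phase for the methoxy member, 15.9 kcal/mol, is lower than that for the hydrogen member, 17.6 kcal/mol.

And the C5-C6 distance at the transition state, beside the barrier?

In this pair the lower barrier in electronic energy above the separated molecules at ωB97M-V/def2-TZVP//B3LYP-D3(BJ)/def2-SVP in the gas phase goes with the longer C5-C6 distance at the transition state.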